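`C/[CH:5]=[N+:8](/C)[O-:9].CCC/[CH:1]=[CH:6]\C`

The ring of five atoms in which the bonds change is made up of C5, N8, O9, C1 and C6, and the step that assembles it is drawn as `C/[CH:5]=[N+:8](/C)[O-:9].CCC/[CH:1]=[CH:6]\C>>CCC[C@H:1]1[O:9][N:8](C)[C@H:5](C)[C@H:6]1C`. As drawn, from left to right, this step is a 1,3-dipolar cycloaddition of a nitrone to an alkene.

On the left stands `C/[CH:5]=[N+:8](/C)[O-:9]`. Here C5 carries a methyl group and one hydrogen and is joined by a double bond to N8. N8 bears a second methyl group and the formal positive charge, and its other neighbour, O9, bears the formal negative charge. The partner is `CCC/[CH:1]=[CH:6]\C`, in which C1 and C6 share the double bond: C1 carries a propyl chain, C6 a methyl group, and each of the two a hydrogen. The product is `CCC[C@H:1]1[O:9][N:8](C)[C@H:5](C)[C@H:6]1C`, and reading round its ring one meets C1, O9, N8, C5, C6 and then C1 again. The formal charges of N8 and O9 are gone from this drawing. The methyl groups on N8, C5 and C6 and the propyl chain on C1 all remain as substituents of the ring, and all three ring carbons, C1, C5 and C6, are drawn with defined stereochemistry.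

Two bonds form, C5-C6 and O9-C1. C5-N8 drops to a single bond, and so does C6-C1. The transition state is endo, with the methyl group on C6 as the reference group.

What the drawing leaves open is the shape of the path itself, and for that the calculation is the place to look. The setting, unless another is named: electronic energy, B3LYP-D3(BJ)/def2-SVP, the gas phase, with a barrier measured from the complex of the two partners. Bond orders are Wiberg bond orders in the IAO basis.

The atoms to look at along the path are C5 and C6 on one side and O9 and C1 on the other: 23% of the way along the stretch of the path in which the bonds change, the electronic energy at B3LYP-D3(BJ)/def2-SVP in the gas phase lies 13.6 kcal/mol above the complex of the two partners; C5-C6 measures 2.43 Å (bond order 0.15), O9-C1 measures 2.38 Å (0.13).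

Where on the path does the transition state lie? The transition state lies at 46% of the stretch of the path in which the bonds change. How high does it stand? Its height comes out as an 18.4 kcal/mol barrier in electronic energy above the complex of the two partners at B3LYP-D3(BJ)/def2-SVP in the gas phase; beside it stands a 22.4 kcal/mol barrier in electronic energy above the complex of the two partners at ωB97M-V/def2-TZVP//B3LYP-D3(BJ)/def2-SVP in the gas phase. How far have the two forming bonds come at that point? The two forming bonds have made 39% of their change in bond order at the transition state, on average: by that measure (under 40% early, over 60% late) it is early; where it lies on the way, in per cent of the stretch, is another measure. The path has a single stage.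

Then C5-C6 and O9-C1 are the bonds to read again: 96% of the way along the stretch of the path in which the bonds change, the electronic energy at B3LYP-D3(BJ)/def2-SVP in the gas phase lies 11.2 kcal/mol below the complex of the two partners; C5-C6 measures 1.61 Å (bond order 0.93), O9-C1 measures 1.64 Å (0.83). The path goes on beyond the point at 96% of that stretch: the energy there is still 8.1 kcal/mol above the minimum at the product end of the path. The step as a whole comes out with a reaction energy of -19.3 kcal/mol in electronic energy between the minima at the two ends of the path at B3LYP-D3(BJ)/def2-SVP in the gas phase.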